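`CC(=O)O[C:5]([CH:4]=[CH2:2])=[CH2:3].FC[CH:7]=[O:6]`

Two groups stand on or beside the reacting atoms in this step. The ester group is attached through its oxygen to C5, an inner carbon of the chain C3, C5, C4, C2. A fluoromethyl group stands on C7, the carbonyl carbon of the aldehyde. The reaction as drawn is `CC(=O)O[C:5]([CH:4]=[CH2:2])=[CH2:3].FC[CH:7]=[O:6]>>CC(=O)O[C:5]1=[CH:4][CH2:2][O:6][C@@H:7](CF)[CH2:3]1`. As drawn, from left to right, this step is a hetero-Diels-Alder reaction of a diene with a heterodienophile. Two bonds form, C3-C7 and C2-O6. C5-C4 rises to a double bond, while C3-C5, C4-C2 and C7-O6 each drop to a single bond. The product holds a six-membered ring.

From these structures the forecaster reasoned that the ester oxygen on C5 would push electron density into the diene and raise its highest occupied orbital. It reasoned that the fluoromethyl group would pull density from the carbonyl and lower its lowest unoccupied orbital. The forecaster argued that the strength of the carbon-oxygen pi bond and the repulsion of the oxygen lone pairs should slow an aldehyde against an all-carbon partner. It reasoned that the two groups would offset part of that cost. The forecaster reasoned that the new sigma bonds to carbon and to oxygen would make the reaction exothermic. It expected the release to be smaller than for a carbon-only partner.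

What the calculation says of one saddle point depends on how its height is specified. The level is ωB97M-V/def2-TZVP//B3LYP-D3(BJ)/def2-SVP in the gas phase, the energies are given in electronic energy and a barrier is counted from the separated molecules, unless something else is named. The calculation arrives at a barrier that comes to 18.4 kcal/mol above the separated molecules, in electronic energy at ωB97M-V/def2-TZVP//B3LYP-D3(BJ)/def2-SVP in the gas phase. The blind forecast of 25.0 kcal/mol for the barrier in electronic energy above the separated molecules at ωB97M-V/def2-TZVP//B3LYP-D3(BJ)/def2-SVP in the gas phase turned out 6.6 kcal/mol too high.

What happens when the geometries stay and only the level changes? The barrier in electronic energy above the separated molecules in the gas phase, always with the saddle point and the minima on both sides as optimised at B3LYP-D3(BJ)/def2-SVP, comes to 12.4 kcal/mol at B3LYP-D3(BJ)/def2-SVP, 17.4 kcal/mol at B3LYP-D3(BJ)/def2-TZVP, 20.0 kcal/mol at ωB97X-D/def2-TZVP and 18.4 kcal/mol at ωB97M-V/def2-TZVP. Expressed as shifts, with B3LYP-D3(BJ)/def2-SVP as the reference, B3LYP-D3(BJ)/def2-TZVP//B3LYP-D3(BJ)/def2-SVP gives a barrier, counted from the separated molecules, that is 5.0 kcal/mol higher, in electronic energy in the gas phase. In the same terms, with B3LYP-D3(BJ)/def2-SVP as the reference, ωB97X-D/def2-TZVP//B3LYP-D3(BJ)/def2-SVP gives a barrier, counted from the separated molecules, that is 7.6 kcal/mol higher, in electronic energy in the gas phase.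

The medium comes last. At B3LYP-D3(BJ)/def2-SVP, in electronic energy, a conductor-like polarizable continuum model of acetonitrile in place of the gas phase raises the barrier, counted from the separated molecules, by 1.1 kcal/mol. With a second continuum treatment of that solvent, at B3LYP-D3(BJ)/def2-SVP, in electronic energy, the SMD (solvation model based on density) continuum model of acetonitrile in place of the gas phase moves the barrier, counted from the separated molecules, by 0.5 kcal/mol: the two values count as about the same. For the other solvent, at B3LYP-D3(BJ)/def2-SVP, in electronic energy, a conductor-like polarizable continuum model of toluene in place of the gas phase moves the barrier, counted from the separated molecules, by 0.6 kcal/mol: the two values count as about the same. Its second continuum treatment completes the set: at B3LYP-D3(BJ)/def2-SVP, in electronic energy, the SMD (solvation model based on density) continuum model of toluene in place of the gas phase moves the barrier, counted from the separated molecules, by 0.1 kcal/mol: the two values count as about the same.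

There remains where the step leads. The path has a reaction energy that comes to -23.4 kcal/mol between the minima at the two ends of the path, in electronic energy at ωB97M-V/def2-TZVP//B3LYP-D3(BJ)/def2-SVP in the gas phase. It also has a reaction energy that comes to -20.8 kcal/mol between the minima at the two ends of the path, in electronic energy at B3LYP-D3(BJ)/def2-SVP in the gas phase. The step also carries a reaction energy that comes to -30.9 kcal/mol between the separate, relaxed molecules of the two sides, in electronic energy at ωB97M-V/def2-TZVP//B3LYP-D3(BJ)/def2-SVP in the gas phase. The blind forecast of -17.0 kcal/mol for the reaction energy in electronic energy between the separate, relaxed molecules of the two sides at ωB97M-V/def2-TZVP//B3LYP-D3(BJ)/def2-SVP in the gas phase turned out 13.9 kcal/mol too high.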